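Looking at `CCOC(=O)[C:4]1=[CH:8][CH2:1][C:5]1=O>>CCOC(=O)[C:4]([CH:8]=[CH2:1])=[C:5]=O`, the forecaster thought of the ring as a whole: a small ring whose opening should supply the push. As drawn, from left to right, this step is an electrocyclic ring opening of a cyclobutenone to a vinylketene.

Read the left side the way anyone who makes these compounds would, atom by atom. The drawn ring has four atoms: C5, which carries the ketone oxygen; C4, which carries the ester group; C8; and the methylene carbon C1. C4 and C8 share the ring double bond. C5-C1 breaks, and it is the one bond drawn as lost. On the right side, C5-C4 rises to a double bond and gives the ketene, C8-C1 rises to a double bond and gives the vinyl end, and C4-C8 drops to a single bond. The ester group stays on C4 throughout, and the oxygen on C5 stays on C5.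

The forecaster reasoned that the ester group should ease the opening somewhat, since C4 becomes part of the ketene. It reasoned that the carbonyl at C5 should help as well, because the breaking bond stands next to it. The forecaster concluded that the free energy barrier should be what openings of this kind need, less a small assist from the ester group. The forecaster reasoned that opening the ring would supply the driving force, and it thought the ketene product a high-energy group of its own. It concluded that the transition state should lie roughly midway between the two ends. The forecaster expected C5-C1 to be stretched past a normal bonded length at the transition state and not yet severed.

A chemist reading the result wants the geometry of the saddle point, then the bonds, then the energies. The calculation locates a saddle point with a single imaginary frequency of 692i cm-1. Between the two ends, the path has a single stage. Start with the one bond that has to go. The optimised structures have a C5-C1 distance of 1.57 Å at the reactant end of the path and a C5-C1 distance of 2.05 Å at the transition state. The forecast of 2.10 Å for C5-C1 is 0.05 Å longer than the calculated value and counts as a hit.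

Next come the atoms and the bonds themselves, where the bond orders are of Wiberg's kind, in the IAO basis and the charges are IAO charges, at B3LYP-D3(BJ)/def2-SVP. It pays to look at the two ends of the breaking bond. The calculation places C5 with a charge of 0.38 e at the reactant end of the path and C1 with a charge of -0.31 e. At the saddle point the picture has C5 with a charge of 0.41 e at the transition state and C1 with a charge of -0.37 e.

The bond that breaks carries a bond order of 0.47 for C5-C1. The carbon framework around it has a bond order of 1.24 for C5-C4, a bond order of 1.35 for C8-C1 and a bond order of 1.40 for C4-C8. C5-C1 has covered 52% of the way to its product bond order. As for the place of the saddle point along the path, the blind forecast that the transition state would be central holds: the transition state is central.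

That leaves the energies, and for these barriers are counted from the reactant at its lowest located minimum; unless something else is named they are given in free energy (low modes after Grimme, 1 M), in the gas phase, at ωB97M-V/def2-TZVP//B3LYP-D3(BJ)/def2-SVP. The step as drawn comes with a -7.5 kcal/mol reaction energy in free energy (low modes after Grimme, 1 M) between the separate, relaxed molecules of the two sides at ωB97M-V/def2-TZVP//B3LYP-D3(BJ)/def2-SVP in the gas phase. For the climb itself the calculation gives a barrier in free energy (low modes after Grimme, 1 M) above the reactant at its lowest located minimum at ωB97M-V/def2-TZVP//B3LYP-D3(BJ)/def2-SVP in the gas phase that comes to 24.1 kcal/mol. The blind forecast of 29.0 kcal/mol for the barrier in free energy (low modes after Grimme, 1 M) above the reactant at its lowest located minimum at ωB97M-V/def2-TZVP//B3LYP-D3(BJ)/def2-SVP in the gas phase lies 4.9 kcal/mol over the calculated value.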